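`Fc1c(F)c(F)c([N:7]=[N+:8]=[N-:2])c(F)c1F.C[C:3]#[C:9]c1ccoc1`

Start with the drawing and trust nothing beyond it. In the azide, N7 carries a benzene ring with five fluorine atoms, N8 is the central nitrogen, and N2 is the terminal nitrogen with no substituent on it. In the alkyne, C3 bears a methyl group, and C9 bears a furan ring, attached through the ring carbon one atom removed from the oxygen. Each end of the triple bond therefore has a different group, and each end of the azide has a different neighbour. The reaction as drawn: `Fc1c(F)c(F)c([N:7]=[N+:8]=[N-:2])c(F)c1F.C[C:3]#[C:9]c1ccoc1>>C[c:3]1[n:7](-c2c(F)c(F)c(F)c(F)c2F)[n:8][n:2][c:9]1-c1ccoc1`.

The step drawn here, read from left to right, is a 1,3-dipolar cycloaddition of an azide to an alkyne.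

Now read the right-hand side with care. N7 is bonded to C3 and N2 to C9: two bonds form, and the product carries a ring of five atoms, N7, N8, N2, C9 and C3. The fluorinated ring stays on N7, the methyl group on C3 and the furan ring on C9. The drawing leaves open the height of the transition state and its place on the path.

A sceptic wants the terms of every figure settled beforehand. For energies, unless the sentence names something else, read every energy as electronic energy at B3LYP-D3(BJ)/def2-SVP in the gas phase and every barrier as measured from the complex of the two partners. For bonds, charges are IAO charges and bond orders are Wiberg bond orders in the IAO basis.

Take the pairs N7 with C3 and N2 with C9, and ask the plainest thing: how far apart do they stand at the opening of the stretch, and at what energy? At 3% of the stretch of the path in which the bonds change, the electronic energy at B3LYP-D3(BJ)/def2-SVP in the gas phase is 14.5 kcal/mol above the complex of the two partners, with N7-C3 at 2.50 Å (bond order 0.07), N2-C9 at 2.48 Å (0.08).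

Next comes the saddle point, where a bare claim is worth nothing until it has a figure. How high does the transition state stand above the complex? The calculation arrives at a barrier of 19.4 kcal/mol at B3LYP-D3(BJ)/def2-SVP in the gas phase, in electronic energy, above the complex of the two partners. Beside it stands a barrier of 23.1 kcal/mol at ωB97M-V/def2-TZVP//B3LYP-D3(BJ)/def2-SVP in the gas phase, in electronic energy, above the complex of the two partners.

Height is one matter and place another. Where does the transition state lie along the stretch? 29% of the stretch of the path in which the bonds change lies before the transition state. And how much of their change in bond order have the two forming bonds made at that point? The two forming bonds have made 21% of their change in bond order at the transition state, on average: by that measure (under 40% early, over 60% late) it is early; where it lies on the way, in per cent of the stretch, is another measure. The path runs in one stage.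

N7-C3 and N2-C9 are the bonds to check once more. What lengths and orders do they show toward the close of the stretch? At 99% of the stretch of the path in which the bonds change, the electronic energy at B3LYP-D3(BJ)/def2-SVP in the gas phase is 39.6 kcal/mol below the complex of the two partners, with N7-C3 at 1.47 Å (bond order 1.13), N2-C9 at 1.40 Å (1.23). At 99% of that stretch the path is not yet at its end: the energy there lies 23.2 kcal/mol above the minimum at the product end of the path. For the step, the computed figure is a reaction energy of -62.8 kcal/mol at B3LYP-D3(BJ)/def2-SVP in the gas phase, in electronic energy, between the minima at the two ends of the path.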